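Let us start with what is drawn on the board. The diene `Cl[C:7]1=[CH:1][CH:3]=[CH:2]C1` is a five-membered ring, with its four reacting carbons C7, C1, C3 and C2 in a row and a chlorine on the terminus C7. Its partner `[CH2:6]=[C:5](Br)C=O` has the double bond C6-C5, and C5 bears both a bromine and the aldehyde group, while C6 is a plain methylene end. The new bonds are C7-C6 and C2-C5. C7-C1, C3-C2 and C6-C5 each drop to a single bond, and C1-C3 rises to a double bond. The product `O=C[C@]1(Br)C[C@@]2(Cl)C=C[C@@H]1C2` is bridged, with chlorine at a bridgehead.

How high would one put the climb from the structures alone? The forecaster reasoned that the ring keeps the diene ready to react and that the aldehyde should speed the addition. It thought that the bromine on C5 would raise the barrier slightly and that the chlorine should matter only slightly, perhaps retarding. The forecaster expected the exo arrangement to cost some stabilizing overlap as well. For the reaction energy, the forecaster reasoned that two pi bonds would be traded for two sigma bonds, and it thought the substituents would take something back from the parent case.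

Now we need a convention: energies are given in electronic energy at ωB97M-V/def2-TZVP//B3LYP-D3(BJ)/def2-SVP in the gas phase, unless something else is named, and a barrier is counted from the separated molecules. For the exo saddle point, with its ring of six reacting atoms, the calculation finds a barrier of 11.7 kcal/mol in electronic energy above the separated molecules at ωB97M-V/def2-TZVP//B3LYP-D3(BJ)/def2-SVP in the gas phase. On the height, the blind forecast of 17.5 kcal/mol for the barrier in electronic energy above the separated molecules at ωB97M-V/def2-TZVP//B3LYP-D3(BJ)/def2-SVP in the gas phase lies 5.8 kcal/mol over the calculated value. The far side of the step shows a -32.7 kcal/mol reaction energy in electronic energy between the separate, relaxed molecules of the two sides at ωB97M-V/def2-TZVP//B3LYP-D3(BJ)/def2-SVP in the gas phase. The blind forecast of -33.0 kcal/mol for the reaction energy in electronic energy between the separate, relaxed molecules of the two sides at ωB97M-V/def2-TZVP//B3LYP-D3(BJ)/def2-SVP in the gas phase lies 0.3 kcal/mol under the calculated value and counts as a hit.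

That is one number for this saddle point, and we can walk through the kinds of energy. With zero-point energy we get a barrier of 13.3 kcal/mol in electronic energy with zero-point energy above the separated molecules at ωB97M-V/def2-TZVP//B3LYP-D3(BJ)/def2-SVP in the gas phase. The enthalpy version is a barrier of 12.8 kcal/mol in enthalpy above the separated molecules at ωB97M-V/def2-TZVP//B3LYP-D3(BJ)/def2-SVP in the gas phase. The free energy of activation is the free energy of the transition state minus that of the chosen starting point, thermal and entropic terms included. Here it comes out as a barrier of 26.9 kcal/mol in free energy (harmonic, 1 atm) above the separated molecules at ωB97M-V/def2-TZVP//B3LYP-D3(BJ)/def2-SVP in the gas phase. Treating the low modes differently, we have a barrier of 27.3 kcal/mol in free energy (low modes after Grimme, 1 atm) above the separated molecules at ωB97M-V/def2-TZVP//B3LYP-D3(BJ)/def2-SVP in the gas phase. Changing the standard state as well gives a barrier of 25.4 kcal/mol in free energy (low modes after Grimme, 1 M) above the separated molecules at ωB97M-V/def2-TZVP//B3LYP-D3(BJ)/def2-SVP in the gas phase.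

Then there is the question of where we start counting. The two partners form a complex, and from there we read a barrier of 17.4 kcal/mol in electronic energy above the complex of the two partners at ωB97M-V/def2-TZVP//B3LYP-D3(BJ)/def2-SVP in the gas phase. In free energy the same starting point gives a barrier of 21.2 kcal/mol in free energy (harmonic, 1 atm) above the complex of the two partners at ωB97M-V/def2-TZVP//B3LYP-D3(BJ)/def2-SVP in the gas phase.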